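`CN(C)[C@@H]1[C@@H](C#N)[C@H:5]2[C:8](=O)[O:6][C@@H:9]1[CH:3]=[CH:7]2`

Two bridgehead carbons, C5 and C9, carry the bonds at stake in `CN(C)[C@@H]1[C@@H](C#N)[C@H:5]2[C:8](=O)[O:6][C@@H:9]1[CH:3]=[CH:7]2`. C5 is joined to the carbonyl carbon C8 of the ester group, to the alkene carbon C7 and to the ring carbon bearing the cyano group. C9 is joined to the ester oxygen O6, to the alkene carbon C3 and to the ring carbon bearing the dimethylamino group. Each of these two substituents stands one bond away from a bridgehead, and the ester group spans C5 and C9 as a bridge of two atoms. The whole change is drawn as `CN(C)[C@@H]1[C@@H](C#N)[C@H:5]2[C:8](=O)[O:6][C@@H:9]1[CH:3]=[CH:7]2>>O=[C:8]=[O:6].CN(C)[C@@H]1[C@@H](C#N)[CH:5]=[CH:7][CH:3]=[CH:9]1`. C5-C8 breaks and C9-O6 breaks, which frees the bridge as `O=[C:8]=[O:6]`. O6-C8 rises to a double bond. On the other side, C5-C7 rises to a double bond, C3-C9 rises to a double bond, and C7-C3 drops to a single bond. A six-membered ring remains in `CN(C)[C@H]1C=CC=C[C@@H]1C#N`, with the two substituents on neighbouring carbons. The step drawn here, read from left to right, is a retro-Diels-Alder loss of carbon dioxide from the bicyclic adduct of a 2-pyrone and an alkene.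

How high is the saddle point between these two sides, and how much does that height depend on the level of theory? What separates the two sides in energy at each level? The saddle point and the minima on both sides were optimised at B3LYP-D3(BJ)/def2-SVP, and every other level enters as a single point on those geometries. The setting, unless another is named: electronic energy, B3LYP-D3(BJ)/def2-SVP, the gas phase; a barrier is measured from the reactant at its lowest located minimum.

The dispersion term comes first. At B3LYP-D3(BJ)/def2-SVP, in electronic energy, the D3(BJ) dispersion term moves the barrier, counted from the reactant at its lowest located minimum, by 0.1 kcal/mol, which counts as about the same. Two further shifts remain. With B3LYP-D3(BJ)/def2-SVP as the reference, M06-2X/6-311+G(d,p)//B3LYP-D3(BJ)/def2-SVP gives a barrier, counted from the reactant at its lowest located minimum, that is 7.4 kcal/mol higher, in electronic energy in the gas phase. The last shift closes the series. With B3LYP-D3(BJ)/def2-SVP as the reference, ωB97X-D/def2-TZVP//B3LYP-D3(BJ)/def2-SVP gives a barrier, counted from the reactant at its lowest located minimum, that is 5.3 kcal/mol higher, in electronic energy in the gas phase.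

The heights themselves come in the same order. Level after level on the same structures (the saddle point and the minima on both sides, from B3LYP-D3(BJ)/def2-SVP), the barrier in electronic energy above the reactant at its lowest located minimum in the gas phase reads 32.0 kcal/mol at B3LYP-D3(BJ)/def2-SVP, 31.9 kcal/mol at B3LYP/def2-SVP, 39.4 kcal/mol at M06-2X/6-311+G(d,p) and 37.3 kcal/mol at ωB97X-D/def2-TZVP.

Now the two ends of the step. The calculation assigns the step a -4.7 kcal/mol reaction energy at B3LYP-D3(BJ)/def2-SVP in the gas phase, in electronic energy, between the separate, relaxed molecules of the two sides. Beside it stands a -10.7 kcal/mol reaction energy at B3LYP/def2-SVP//B3LYP-D3(BJ)/def2-SVP in the gas phase, in electronic energy, between the separate, relaxed molecules of the two sides. Next comes a -4.3 kcal/mol reaction energy at M06-2X/6-311+G(d,p)//B3LYP-D3(BJ)/def2-SVP in the gas phase, in electronic energy, between the separate, relaxed molecules of the two sides. The series closes with a -7.6 kcal/mol reaction energy at ωB97X-D/def2-TZVP//B3LYP-D3(BJ)/def2-SVP in the gas phase, in electronic energy, between the separate, relaxed molecules of the two sides.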